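`CC[N:2]=[N+:9]=[N-:3].C=CC(=O)[CH:5]=[CH2:4]`

Look at the two molecules with me, starting with the azide. An ethyl group sits on N2, the nitrogen at one end of the chain of three. N9 stands in the middle and carries the formal positive charge, and N3 at the other end carries the formal negative charge and has no substituent. Now turn to the other partner. C4 is a methylene end with two hydrogens, and it is doubly bonded to C5. C5 has one hydrogen, and right next to it stands a carbonyl group. The carbonyl carbon bears, on its other side, another carbon-carbon double bond, with no labels on it and drawn alike on both sides of the arrow.

Here is the step as drawn: `CC[N:2]=[N+:9]=[N-:3].C=CC(=O)[CH:5]=[CH2:4]>>C=CC(=O)[C@@H:5]1[N:3]=[N:9][N:2](CC)[CH2:4]1`.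

The step drawn here, read from left to right, is a 1,3-dipolar cycloaddition of an azide to an alkene.

Read the right-hand side carefully. N2 is now bonded to C4 and N3 is bonded to C5, so you have two new bonds, N2-C4 and N3-C5. C4-C5 drops to a single bond, and N2-N9 drops to a single bond. The product holds a five-membered ring that runs through C5, N3, N9, N2 and C4. The ethyl group stays on N2, and the carbonyl group stays on C5.

Now we walk along the path, and you need two conventions for that. Here, energies are given in electronic energy at B3LYP-D3(BJ)/def2-SVP in the gas phase and a barrier is counted from the complex of the two partners, unless something else is named. Also, the charges are IAO charges and the bond orders are of Wiberg's kind, in the IAO basis.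

Keep your eye on the pairs N2 with C4 and N3 with C5: the point at 24% of the stretch of the path in which the bonds change has an electronic energy at B3LYP-D3(BJ)/def2-SVP in the gas phase of 10.3 kcal/mol above the complex of the two partners, with 2.21 Å for N2-C4 (bond order 0.21), 2.50 Å for N3-C5 (0.12).

Where does the transition state lie? The transition state lies at 42% of the stretch of the path in which the bonds change.

How high does it stand? The calculation gives a barrier of 13.2 kcal/mol at B3LYP-D3(BJ)/def2-SVP in the gas phase, in electronic energy, above the complex of the two partners. Right beside it stands a barrier of 16.5 kcal/mol at ωB97M-V/def2-TZVP//B3LYP-D3(BJ)/def2-SVP in the gas phase, in electronic energy, above the complex of the two partners.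

At that transition state the reacting atoms form a ring of five atoms, and the shape is s-cis: the carbonyl group on C5 has its oxygen on the same side of its bond to C5 as the double bond C4-C5.

How far have N2-C4 and N3-C5 come at the transition state? At the transition state the two forming bonds stand, on average, at 35% of their change in bond order; under 40% counts as early and over 60% as late, so it is early; the per cent of the stretch measures something else, the place on the way.

Along the path the bonds change in one stage.

Now return to the same two pairs, N2 with C4 and N3 with C5: the point at 99% of the stretch of the path in which the bonds change has an electronic energy at B3LYP-D3(BJ)/def2-SVP in the gas phase of 16.2 kcal/mol below the complex of the two partners, with 1.49 Å for N2-C4 (bond order 0.95), 1.63 Å for N3-C5 (0.89).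

The path goes on beyond the point at 99% of that stretch: the energy there is still 4.8 kcal/mol above the minimum at the product end of the path.

The step has a reaction energy of -21.0 kcal/mol at B3LYP-D3(BJ)/def2-SVP in the gas phase, in electronic energy, between the minima at the two ends of the path.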